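`COC[C:1](CCC/[CH:5]=[CH:4]/[CH:8]=[CH2:7])=[CH2:2]`

In the reactant, C1 carries a methoxymethyl group and a chain of three methylene carbons, and a double bond joins it to the methylene end C2. That chain ends at C5, one terminus of a diene that runs through C4 and C8 to the methylene end C7. With labels on the reacting atoms, the structures are `COC[C:1](CCC/[CH:5]=[CH:4]/[CH:8]=[CH2:7])=[CH2:2]>>COC[C@:1]12CCC[C@@H:5]1[CH:4]=[CH:8][CH2:7][CH2:2]2`.

The step drawn here, read from left to right, is an intramolecular Diels-Alder reaction.

Two bonds form, C7-C2 and C5-C1. C8-C4 rises to a double bond, while C7-C8, C4-C5 and C2-C1 each drop to a single bond. The product holds a five-membered ring fused to a six-membered ring. The path examined here has a trans ring fusion at its saddle point.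

What height should one assign to this climb from the structures alone? The forecaster assumed that neither partner would give a strong electronic push. It expected a barrier in the usual range for a thermal reaction of unactivated partners. The forecaster thought the three-carbon tether would make the fold demanding. It reasoned that the trans approach would need extra twisting of the diene. It expected entropic help from the tether to lower the barrier and the fold to raise it. For the energy of the whole step, the forecaster reasoned that trading two pi bonds for two sigma bonds should make the step exothermic. It expected the fused rings and the quaternary carbon to take part of that energy back.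

The convention for what follows needs fixing. Here the level is ωB97M-V/def2-TZVP//B3LYP-D3(BJ)/def2-SVP in the gas phase, energies are told in electronic energy and a barrier is measured from the reactant at its lowest located minimum, save where something else is named.

The calculation gives a 29.0 kcal/mol barrier above the reactant at its lowest located minimum, in electronic energy at ωB97M-V/def2-TZVP//B3LYP-D3(BJ)/def2-SVP in the gas phase. The blind forecast of 28.0 kcal/mol for the barrier in electronic energy above the reactant at its lowest located minimum at ωB97M-V/def2-TZVP//B3LYP-D3(BJ)/def2-SVP in the gas phase lies 1.0 kcal/mol under the calculated value and counts as a hit.

The same saddle point can be quoted in other kinds of energy. With zero-point energy included, the value stands at a 30.1 kcal/mol barrier above the reactant at its lowest located minimum, in electronic energy with zero-point energy at ωB97M-V/def2-TZVP//B3LYP-D3(BJ)/def2-SVP in the gas phase.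

The enthalpy of activation is the enthalpy of the saddle point minus that of the reactant, each being its electronic energy with zero-point and thermal energy included. Next comes a 28.6 kcal/mol barrier above the reactant at its lowest located minimum, in enthalpy at ωB97M-V/def2-TZVP//B3LYP-D3(BJ)/def2-SVP in the gas phase.

The move to free energy brings a 33.9 kcal/mol barrier above the reactant at its lowest located minimum, in free energy (harmonic, 1 atm) at ωB97M-V/def2-TZVP//B3LYP-D3(BJ)/def2-SVP in the gas phase. The treatment of the low modes then enters, with a 32.5 kcal/mol barrier above the reactant at its lowest located minimum, in free energy (low modes after Grimme, 1 atm) at ωB97M-V/def2-TZVP//B3LYP-D3(BJ)/def2-SVP in the gas phase. Under the other standard state, that treatment yields a 32.5 kcal/mol barrier above the reactant at its lowest located minimum, in free energy (low modes after Grimme, 1 M) at ωB97M-V/def2-TZVP//B3LYP-D3(BJ)/def2-SVP in the gas phase.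

The count can also start elsewhere. The minimum at the reactant end of the path serves as a zero of its own, and from it the calculation arrives at a 25.7 kcal/mol barrier above the minimum at the reactant end of the path, in electronic energy at ωB97M-V/def2-TZVP//B3LYP-D3(BJ)/def2-SVP in the gas phase.

Where does the step lead? The path closes with a reaction energy of -32.6 kcal/mol between the minima at the two ends of the path, in electronic energy at ωB97M-V/def2-TZVP//B3LYP-D3(BJ)/def2-SVP in the gas phase. The geometry level has a reaction energy of -28.7 kcal/mol between the minima at the two ends of the path, in electronic energy at B3LYP-D3(BJ)/def2-SVP in the gas phase. The calculation also holds a reaction energy of -32.9 kcal/mol between the reactant and the product, each at its lowest located minimum, in electronic energy at ωB97M-V/def2-TZVP//B3LYP-D3(BJ)/def2-SVP in the gas phase. The blind forecast of -36.0 kcal/mol for the reaction energy in electronic energy between the reactant and the product, each at its lowest located minimum at ωB97M-V/def2-TZVP//B3LYP-D3(BJ)/def2-SVP in the gas phase lies 3.1 kcal/mol under the calculated value.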